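The forecaster thought straight away of the ring nitrogen and of the carbon that bears chlorine.

The reaction as drawn is `COCc1ccc[n:1]c1.C[CH2:7][Cl:8]>>COCc1ccc[n+:1]([CH2:7]C)c1.[Cl-:8]`.

As drawn, from left to right, this step is a Menshutkin-type alkylation of an azine at nitrogen by an alkyl halide.

Partner A is `COCc1ccc[n:1]c1`, which bears N1, and partner B is `C[CH2:7][Cl:8]`, which bears C7 and Cl8. The ring of partner A has six atoms, and a methoxymethyl group stands meta to N1. In partner B, C7 carries a methyl group and Cl8. In the drawn step N1-C7 forms and C7-Cl8 breaks.

How high should the barrier be? The forecaster pictured N1 attacking C7 from the backside and pushing chloride out in a single substitution. The forecaster reasoned that the methoxymethyl group would neither push nor pull much on N1. It expected N1 to behave like the nitrogen of plain pyridine, and it called that nitrogen a weak nucleophile. Chloride should be only a moderate leaving group. The forecaster argued that a polar continuum would help the transition state. It reasoned that the barrier would remain, since a primary carbon-chlorine bond would have to be largely broken while the new bond to nitrogen was only partly made. From these points the forecaster concluded that the climb from the complex should resemble that of other aromatic amines with primary alkyl chlorides.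

How long should the two bonds be at the transition state? The forecaster expected the forming bond to be still long, clearly longer than a final single bond. It expected the carbon-chlorine bond to be stretched well beyond its equilibrium length.

What should the transition state look like? The forecaster assumed that charge separation would be only partly developed. It judged that the bond lengths would be intermediate. The forecaster concluded that the transition state would be central.

What kind of path does the calculation find? Along the path the bonds change in one stage. The saddle point on this path has a single imaginary frequency of 420i cm-1. The three reacting atoms there span an angle N1-C7-Cl8 of 162° at the transition state.

How high is the climb to that saddle point? Energies are given in electronic energy at B3LYP-D3(BJ)/ma-def2-SVP (with p functions on hydrogen) in a conductor-like polarizable continuum model of acetonitrile, unless something else is named, and a barrier is counted from the complex of the two partners; the geometries were optimised in that medium too. Three further functionals, applied to the same structures, offer a first view of the height. One of them has a barrier of 23.9 kcal/mol in electronic energy above the complex of the two partners at M06-2X/def2-TZVP//B3LYP-D3(BJ)/ma-def2-SVP (with p functions on hydrogen) in a conductor-like polarizable continuum model of acetonitrile. The second has a barrier of 23.1 kcal/mol in electronic energy above the complex of the two partners at ωB97M-V/def2-TZVP//B3LYP-D3(BJ)/ma-def2-SVP (with p functions on hydrogen) in a conductor-like polarizable continuum model of acetonitrile. The third has a barrier of 23.8 kcal/mol in electronic energy above the complex of the two partners at ωB97X-D/def2-TZVP//B3LYP-D3(BJ)/ma-def2-SVP (with p functions on hydrogen) in a conductor-like polarizable continuum model of acetonitrile. The reference value of this account is a barrier of 16.3 kcal/mol in electronic energy above the complex of the two partners at B3LYP-D3(BJ)/ma-def2-SVP (with p functions on hydrogen) in a conductor-like polarizable continuum model of acetonitrile. The blind forecast of 25.0 kcal/mol for the barrier in electronic energy above the complex of the two partners at B3LYP-D3(BJ)/ma-def2-SVP (with p functions on hydrogen) in a conductor-like polarizable continuum model of acetonitrile came out 8.7 kcal/mol too high.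

What is the climb made of? A second zero is needed for that question, and with it the calculation has a barrier of 12.8 kcal/mol in electronic energy above the separated molecules at B3LYP-D3(BJ)/ma-def2-SVP (with p functions on hydrogen) in a conductor-like polarizable continuum model of acetonitrile. One caution: in a basis of this size each partner borrows the other's basis functions once the two are close, which lowers the complex and the transition state by a few kcal/mol against the separated molecules (basis-set superposition). The 0.2 kcal/mol of electronic energy to distort partner A, the 20.7 kcal/mol of electronic energy to distort partner B and the electronic interaction energy of -8.1 kcal/mol between them add up to the barrier of 12.8 kcal/mol in electronic energy above the separated molecules at B3LYP-D3(BJ)/ma-def2-SVP (with p functions on hydrogen) in a conductor-like polarizable continuum model of acetonitrile. The electronic distortion energy of partner B at B3LYP-D3(BJ)/ma-def2-SVP (with p functions on hydrogen) in a conductor-like polarizable continuum model of acetonitrile, 20.7 kcal/mol, is larger than that of partner A, 0.2 kcal/mol.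

Where does the step end in energy? The whole step comes to a -23.4 kcal/mol reaction energy in electronic energy between the minima at the two ends of the path at B3LYP-D3(BJ)/ma-def2-SVP (with p functions on hydrogen) in a conductor-like polarizable continuum model of acetonitrile.

What are the lengths of the two bonds at the saddle point? The optimised structure has an N1-C7 distance of 2.23 Å at the transition state. The forecast of 2.10 Å for N1-C7 came out 0.13 Å too short, which counts as a hit. The new bond ends at an N1-C7 distance of 1.49 Å at the product end of the path. The breaking bond starts with a C7-Cl8 distance of 1.84 Å at the reactant end of the path and then comes to a C7-Cl8 distance of 2.35 Å at the transition state. The forecast of 2.35 Å for C7-Cl8 came out exactly right, which counts as a hit.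

What do the atoms carry along the way? For this question and the next, by bond order is meant the Wiberg bond order in the IAO basis, by charge the IAO charge. The calculation places -0.32 e on N1 at the reactant end of the path and then -0.20 e on N1 at the transition state. The carbon under attack has -0.19 e on C7 at the reactant end of the path and then -0.04 e on C7 at the transition state. The chlorine has -0.20 e on Cl8 at the reactant end of the path and then -0.65 e on Cl8 at the transition state. Counted by whole molecules, partner A has given up 0.22 e of charge at the transition state, and partner B has taken up 0.22 e of charge at the transition state.

How do the two bonds share the motion across the saddle point? N1-C7 makes up 48% of the stretching of the two forming and breaking bonds in the imaginary mode, and C7-Cl8 makes up 52% of the stretching of the two forming and breaking bonds in the imaginary mode.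

How far have the bonds come at that point? The saddle point has N1-C7 with a bond order of 0.29 at the transition state and C7-Cl8 with a bond order of 0.46. N1-C7 has covered 30% of the way to its product bond order, and C7-Cl8 has covered 51% of the way to its product bond order. On average the two forming and breaking bonds stand at 41% of their change in bond order. The blind forecast that the transition state would be central holds: this is a central transition state. On the same geometries the more reliable ωB97M-V/def2-TZVP gives this step a reaction energy of -15.8 kcal/mol.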